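How high is the barrier when this substituted alkene meets cyclopentadiene, and how long are the new bonds at the transition state?

Let us begin with the drawn structures: `C1[C@@H](O)C=C(C)[C@H](/[CH:8]=[CH:5]/C(C)=O)C1(C)C.C1[CH:7]=[CH:3][CH:4]=[CH:6]1>>C1C([C@@H]([C@@H:8]2[C@@H:5](C(=O)C)[C@H:6]3C[C@@H:7]2[CH:3]=[CH:4]3)C(C)=C[C@@H]1O)(C)C`. On the left, C5 and C8 share a double bond. C5 carries the acetyl group, and C8 carries the ring with the hydroxyl group. In the cyclopentadiene, C7-C3 and C4-C6 are double bonds, C3-C4 is a single bond, and a methylene carbon links C7 to C6. On the right, C8-C7 and C5-C6 are new bonds. C5-C8 becomes single, C7-C3 and C4-C6 drop to single bonds, and C3-C4 turns into a double bond.

Read left to right, the step is a Diels-Alder reaction.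

Before any calculation, a forecast was made from these drawings. The forecaster was shown the structures, the bonds that change, the method and what was asked, but no number. The forecaster reasoned that the acetyl group would polarise the alkene and lower its acceptor orbital, with the largest coefficient of that orbital on C8. It expected electron flow from the diene to favour C8, and it expected C8-C7 to be the shorter new bond at the saddle point. Against this, the forecaster thought that the substitution at C8 would hold the diene back. It expected a smaller gap between the new bonds than for a simple terminal enone.

On the barrier, the forecaster judged the cyclopentadiene a very reactive diene. It reasoned that the substituent on C8 should raise the barrier through hindrance and mild donation. It expected contact between the large ring and the diene to recover a little of that.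

Now let us turn to the calculation.

A neural network potential named OrbMol v2 produced both energies and geometries. The potential approximates ωB97M-V/def2-TZVPD. Geometries and energies both carry a correction from a small network trained on related steps at the potential's target DFT level.

The measure is gas-phase electronic energy, from the separated molecules.

So how high is the climb? The calculation returns a barrier that comes to 18.5 kcal/mol. One initial conformer stands behind the barrier.

The blind guess of 14.0 kcal/mol for the barrier ended up 4.5 kcal/mol too low.

The step as a whole carries a -21.8 kcal/mol reaction energy, between the isolated, relaxed molecules of the two sides.

For the new bonds, take the product side as the reference picture: it has C8-C7 at 1.57 Å at the path's end and C5-C6 at 1.57 Å in the path's last minimum.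

Next comes the saddle point itself, and one definition is needed here: the charges and the Wiberg bond orders are those of GFN2-xTB. The new bonds appear with C8-C7 with a bond order of 0.37 at the saddle point and C5-C6 with a bond order of 0.26. The alkene bond of the substrate appears as C5-C8 with a bond order of 1.44. The ring of the cyclopentadiene contributes C7-C3 with a bond order of 1.43, C4-C6 with a bond order of 1.48 and C3-C4 with a bond order of 1.40.

That leaves the lengths you asked about. The optimised structure shows C8-C7 measuring 2.15 Å at the saddle point.

The forecast of 2.14 Å for C8-C7 came out 0.01 Å too short.

The other new bond appears as C5-C6 at 2.28 Å in the transition state.

The guess of 2.37 Å for C5-C6 was 0.09 Å too long. The carbonyl group on the alkene lies away from the diene (exo), and the other approach is not told here.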